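What changes, atom by atom, when this one molecule comes apart into two?

Look at the two sides: `CC(C)Cc1cc[c:1](-[c:7]2[n:9][o:2][c:6](=O)[o:8]2)cn1>>CC(C)Cc1cc[c:1]([N:9]=[C:7]=[O:8])cn1.O=[C:6]=[O:2]`.

The step drawn here, read from left to right, is a loss of carbon dioxide from a dioxazolone to an isocyanate (the Lossen type).

Start with the left side, which holds one molecule, a pyridine with two groups on its ring. An isobutyl group sits on the ring carbon next to the ring nitrogen. The other group is the dioxazolone, a ring of five atoms. It is attached through C7 to C1, the pyridine carbon across the ring from the carbon that bears the isobutyl group. One ring carbon lies between C1 and the ring nitrogen. The dioxazolone ring runs C7, N9, O2, C6, O8 and back to C7, and its one oxygen outside the ring is the carbonyl oxygen on C6.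

The right side holds two molecules. One is the isocyanate `CC(C)Cc1cc[c:1]([N:9]=[C:7]=[O:8])cn1`, in which N9 is attached to the pyridine at C1 and the chain continues through C7 to O8 at its end. The other is carbon dioxide `O=[C:6]=[O:2]`, made up of C6, O2 and the carbonyl oxygen.

Now compare the two sides bond by bond. One bond is new: C1-N9 forms. Three bonds are gone: C1-C7 breaks, N9-O2 breaks, and C6-O8 breaks. In the isocyanate, C7-O8 rises to a double bond. In carbon dioxide, O2-C6 rises to a double bond.

A single level serves throughout, B3LYP-D3(BJ)/def2-SVP in the gas phase, for geometries and harmonic frequencies too; the class is one in which one molecule becomes two; each reaction energy is the difference between the separate, relaxed molecules of the two sides: what the product side has, less what the reactant side has; free energies are for ideal gases at 298.15 K, each species at 1 atm.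

This step has an electronic reaction energy of -40.9 kcal/mol; in free energy it stands at -55.0 kcal/mol: a correction of -14.1 kcal/mol.

One molecule ends as two, so vibration has turned into free motion: the entropy term alone comes to -12.6 kcal/mol; the rest of the correction, -1.5 kcal/mol, is zero-point energy and thermal enthalpy.

For the 8,144 computed steps of whatever class in which one molecule becomes two, the largest with 24 non-hydrogen atoms, the median of the corrections is -15.1 kcal/mol and four in five fall between -17.1 kcal/mol and -13.3 kcal/mol; so a step of no known class is estimated by its electronic reaction energy less 15.1 kcal/mol, with 2.0 kcal/mol as the margin. That margin comes from the steps counted, most of which lose a small molecule, and does not hold for every class: many steps that split a molecule take off about 18 kcal/mol.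

-14.1 kcal/mol is the median correction of 256 counted steps of this one class; four in five of them lie from -14.6 kcal/mol to -13.7 kcal/mol; this step lies inside that range.

The reaction energy in free energy of a further step of this class is estimated by its electronic reaction energy less 14.1 kcal/mol, the margin being 0.5 kcal/mol (how far that range reaches from its median); the two margins come from how far the corrections scatter; the error of the level itself is in neither.

For this step the count of molecules alone leads to -56.0 kcal/mol, the calculation to -55.0 kcal/mol: a gap of 1.0 kcal/mol, inside the count's margin of 2.0 kcal/mol.

The class's rule on this step: -40.9 kcal/mol less 14.1 kcal/mol gives -55.0 kcal/mol, which is the computed value to the tenth; here the class's rule comes nearer.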